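In the reaction `c1ccc(O[C@H:8]2[CH:6]=[CH:2][O:5]2)cc1>>c1ccc(O/[CH:8]=[CH:6]/[CH:2]=[O:5])cc1`, a phenoxy group sits on C8, and the carbons next to it, C6 and then C2, carry one hydrogen each. As drawn, from left to right, this step is a four-electron ring opening of a 2H-oxete.

What is the reactant? It is a ring of four atoms: O5, C2, C6 and C8 in turn, with O5 closing the ring back to C8. The ring's one double bond joins C2 and C6, and O5 stands on C2. C8 is the saturated ring carbon. It bears O5, C6, one hydrogen and the phenoxy oxygen, which places two oxygen atoms on that carbon, and it is a stereocentre as drawn.

How much of the molecule takes part? The reacting atoms are the four of the ring. The phenoxy oxygen stays on C8, and the benzene ring stays on that oxygen, with all their bonds as drawn on both sides. Each of C2, C6 and C8 keeps its hydrogen. Both sides are neutral and hold the same atoms, so one molecule turns into an isomer of itself.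

Which bonds change, and what is new in the product? O5-C8 breaks, and the ring opens to a chain. O5-C2 rises to a double bond, and C2 now bears an aldehyde oxygen and its hydrogen. C2-C6 drops to a single bond. C6-C8 rises to a double bond, drawn trans, with the aldehyde carbon on C6 and the phenoxy group on C8. The stereocentre at C8 is gone.

On geometries from B3LYP-D3(BJ)/def2-SVP throughout: electronic energies in the gas phase, with barriers from the reactant at its lowest located minimum. From B3LYP-D3(BJ)/def2-SVP to B3LYP-D3(BJ)/def2-TZVP this step's barrier goes from 11.0 kcal/mol to 9.6 kcal/mol: by -1.4 kcal/mol. Among the 206 steps of its class computed alike the median move is -1.8 kcal/mol; between -2.4 kcal/mol and -1.3 kcal/mol lie eight of ten: this step lies inside that span. In eight of ten or more of these steps the class's median, added to the barrier at B3LYP-D3(BJ)/def2-SVP, gave the barrier at B3LYP-D3(BJ)/def2-TZVP to within 0.6 kcal/mol: on a next step of the class computed alike allow for that much. On this step itself 11.0 kcal/mol with the median added gives 9.2 kcal/mol, 0.4 kcal/mol from the 9.6 kcal/mol at B3LYP-D3(BJ)/def2-TZVP: within that allowance.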